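The forecaster saw the two structures, `N/[CH:6]=[C:1](/O)C[C:4](=O)[OH:9]` and `NC(O)C1(O)CC1=O`, the bonds that change, and the method to be used. It saw no energy and no geometry from the calculation.

What do the structures alone say? C4 is the carboxyl carbon and O9 its hydroxyl oxygen. C1 bears the enol hydroxyl group, and C6 bears the amino group. C4-C1 forms, which closes a ring of three carbon atoms. C4-O9 breaks. C6-O9 forms, so the hydroxyl group moves from the carboxyl carbon to the carbon next to nitrogen. C1-C6 drops to a single bond. The reacting atoms C1, C4, O9 and C6 make a ring of four atoms at the transition state.

How high did the forecaster think the barrier would be? The forecaster reasoned that a small ring ketone has to be built while an acid carbon-oxygen bond gives way with no outside help. It reasoned that the conjugation of the amino group with the double bond would be destroyed as well. The forecaster thought that the amino group would push electron density toward C1 and leave C6 able to accept the migrating oxygen, but it expected this only to soften a very large barrier.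

Where on the path did it place the transition state? The forecaster judged the product to be much less stable than the reactant. A transition state close to the product was therefore expected, with the new carbon-carbon bond already fairly short and the new carbon-oxygen bond partly made.

Now the geometry. At the saddle point the calculation gives lengths of 1.58 Å for C4-C1 and 2.00 Å for C6-O9 and 1.65 Å for C4-O9 at the transition state. For reference, the finished bonds show a C4-C1 distance of 1.48 Å at the product end of the path and a C6-O9 distance of 1.42 Å.

How far has each bond come? A word on terms: by bond order is meant the Wiberg bond order in the IAO basis, by charge the IAO charge, at B3LYP-D3(BJ)/def2-SVP. According to the calculation, C4-C1 has covered 78% of the way to its product bond order at the transition state, while C6-O9 has covered 37% of the way to its product bond order. For the breaking bond, C4-O9 has covered 45% of the way to its product bond order. The calculation also finds that on average the three forming and breaking bonds stand at 53% of their change in bond order.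

What does the climb cost? The convention comes with it: unless something else is named, an energy here is an electronic energy at ωB97M-V/def2-TZVP on geometries from B3LYP-D3(BJ)/def2-SVP in the gas phase, and a barrier is counted from the minimum at the reactant end of the path. The calculation gives a barrier of 81.4 kcal/mol in electronic energy above the minimum at the reactant end of the path at ωB97M-V/def2-TZVP//B3LYP-D3(BJ)/def2-SVP in the gas phase. For the whole step it gives a reaction energy of 40.0 kcal/mol in electronic energy between the minima at the two ends of the path at ωB97M-V/def2-TZVP//B3LYP-D3(BJ)/def2-SVP in the gas phase.

The verdicts can now be taken one at a time. On the energy, the blind forecast of 60.0 kcal/mol for the barrier in electronic energy above the minimum at the reactant end of the path at ωB97M-V/def2-TZVP//B3LYP-D3(BJ)/def2-SVP in the gas phase came out 21.4 kcal/mol too low. On the position along the path, the blind forecast that the transition state would be late does not hold: this is a central transition state. On the ring-closing bond, the blind forecast of 1.90 Å for C4-C1 at the transition state came out 0.32 Å too long. On the bond to the migrating oxygen, the forecast of 2.00 Å for C6-O9 came out exactly right, which counts as a hit.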